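`CC(C)[N:8]=[N+:6]=[N-:4].CCO[C:5](C)=[CH2:3]`

When the group on N8 changes, what else changes along with the barrier?

I start with one member and read it as drawn: `CC(C)[N:8]=[N+:6]=[N-:4].CCO[C:5](C)=[CH2:3]>>CCO[C@:5]1(C)[N:8](C(C)C)[N:6]=[N:4][CH2:3]1`. Two molecules go in. One product comes out. I take the partner that stays the same in all five members, `[CH2:3]=[C:5](C)OCC`. It has a carbon-carbon double bond between C5 and C3. C3 is a bare methylene end. C5 carries a methyl group and an ethoxy group. The other partner is the azide, `CC(C)[N:8]=[N+:6]=[N-:4]`, a chain of three nitrogens. N8 carries the group. N6 stands in the middle with a formal plus charge. N4 is the terminal nitrogen with a formal minus charge.

Now I pair the ends. N8 bonds to C5. N4 bonds to C3. Those are the two new bonds. C5-C3 drops to a single bond. N8-N6 drops to a single bond. In the product N6 and N4 are joined by a double bond as drawn. At the transition state the reacting atoms N8, N6, N4, C3 and C5 form a ring of five atoms. The product, `CCO[C@@:5]1(C)[CH2:3][N:4]=[N:6][N:8]1C(C)C`, carries that ring. N8 ends up bonded to C5, to N6 and to its group. I have the shared frame now, and I move on.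

What differs? Only the group on N8. That group sits directly on a reacting atom. N8 is one of the two atoms of the azide that take up a new bond. I write out the other azides. The 4-fluorophenyl member has `[N-]=[N+]=Nc1ccc(F)cc1`. The 4-chlorophenyl member has `[N-]=[N+]=Nc1ccc(Cl)cc1`. The 3-fluorophenyl member has `[N-]=[N+]=Nc1cccc(F)c1`. The methoxymethyl member has `COCN=[N+]=[N-]`.

I sort them by the atom bonded to N8. In three members it is a carbon of a benzene ring that bears a halogen. In the isopropyl member and the methoxymethyl member it is a saturated carbon. The isopropyl carbon carries two methyl groups and one hydrogen. The methoxymethyl carbon carries two hydrogens and the oxygen of a methoxy group. Within the ring group I look at the halogen. In the 4-fluorophenyl member and the 4-chlorophenyl member it stands opposite the ring carbon bonded to N8. In the 3-fluorophenyl member one ring carbon lies between those two positions. The halogen is bonded to no reacting atom in any of the three. That is my grouping, and I keep it.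

Now I have things to ask. How high is each barrier? Does the reaction energy go with it? Does a forming bond's length? Does the evenness of the two bond changes? I take them one at a time.

I need energies now. What follows is electronic energy at ωB97M-V/def2-TZVP on geometries from B3LYP-D3(BJ)/def2-SVP in the gas phase, with each barrier counted from the separated molecules, wherever nothing else is named. Which member has the lowest barrier? The lowest barrier in electronic energy above the separated molecules at ωB97M-V/def2-TZVP//B3LYP-D3(BJ)/def2-SVP in the gas phase in the series is 18.8 kcal/mol, for the 3-fluorophenyl member. Next I set the methoxymethyl member beside the 4-chlorophenyl member. The barrier in electronic energy above the separated molecules at ωB97M-V/def2-TZVP//B3LYP-D3(BJ)/def2-SVP in the gas phase for the methoxymethyl member, 22.4 kcal/mol, is higher than that for the 4-chlorophenyl member, 20.3 kcal/mol. Then I pair the isopropyl member with the 4-fluorophenyl member. The barrier in electronic energy above the separated molecules at ωB97M-V/def2-TZVP//B3LYP-D3(BJ)/def2-SVP in the gas phase for the isopropyl member, 21.4 kcal/mol, and that for the 4-fluorophenyl member, 20.7 kcal/mol, are about the same. Across all five, the calculation finds a range of 3.6 kcal/mol between the lowest and the highest value of the barrier in electronic energy above the separated molecules at ωB97M-V/def2-TZVP//B3LYP-D3(BJ)/def2-SVP in the gas phase in the series. Beside it stands a range of 3.1 kcal/mol between the lowest and the highest value of the barrier in electronic energy above the separated molecules at B3LYP-D3(BJ)/def2-SVP in the gas phase in the series.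

That settles the barriers. One quantity at a time from here. Now the reaction energy. In rising order of the reaction energy in electronic energy between the separate, relaxed molecules of the two sides at ωB97M-V/def2-TZVP//B3LYP-D3(BJ)/def2-SVP in the gas phase: the methoxymethyl member, -32.2 kcal/mol; the 3-fluorophenyl member, -30.8 kcal/mol, and the 4-chlorophenyl member, -30.7 kcal/mol, and the 4-fluorophenyl member, -30.6 kcal/mol, about the same; the isopropyl member, -29.2 kcal/mol.

Does the reaction energy go along with the barrier here?

Among the five members, in three of the five pairs that differ in both, the lower barrier in electronic energy above the separated molecules at ωB97M-V/def2-TZVP//B3LYP-D3(BJ)/def2-SVP in the gas phase goes with the higher reaction energy between the separate, relaxed molecules of the two sides, in the other two with the lower: the two do not go one way together; in two further pairs the barrier differs though the reaction energy does not.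

Next I turn to the geometry at the saddle point. I pick N8-C5, the new bond on the atom that carries the group. How long is it in each member? In rising order of the length of N8-C5 at the transition state: the isopropyl member, 2.25 Å; the methoxymethyl member, 2.30 Å, and the 4-fluorophenyl member, 2.31 Å, and the 3-fluorophenyl member, 2.32 Å, and the 4-chlorophenyl member, 2.32 Å, about the same.

Now I want to know how far the bonds have come. For that, the bond orders are of Wiberg's kind, in the IAO basis, at B3LYP-D3(BJ)/def2-SVP. Where on the path does the saddle point stand? The transition state is early in all five members.

Two bonds are forming, and I want each one apart. Which of the two new bonds has come further in the isopropyl member? N4-C3 is further along than N8-C5 at the transition state of the isopropyl member. In figures, N8-C5 has covered 26% of the way to its product bond order at the transition state of the isopropyl member, and N4-C3 has covered 42% of the way to its product bond order. I ask the same of the 3-fluorophenyl member. At the transition state of the 3-fluorophenyl member, N4-C3 is further along than N8-C5. In figures, N8-C5 has covered 22% of the way to its product bond order at the transition state of the 3-fluorophenyl member, and N4-C3 has covered 44% of the way to its product bond order. The methoxymethyl member comes next, the one ring-free member left. At the transition state of the methoxymethyl member, N4-C3 is further along than N8-C5. In figures, N8-C5 has covered 25% of the way to its product bond order at the transition state of the methoxymethyl member, and N4-C3 has covered 46% of the way to its product bond order.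

Where does each member stand once I take both forming bonds at once? On average the two forming bonds stand at 34% of their change in bond order at the transition state of the 4-fluorophenyl member, and on average the two forming bonds stand at 33% of their change in bond order at the transition state of the 4-chlorophenyl member. On average the two forming bonds stand at 33% of their change in bond order at the transition state of the 3-fluorophenyl member, and on average the two forming bonds stand at 35% of their change in bond order at the transition state of the methoxymethyl member. For the remaining one, on average the two forming bonds stand at 34% of their change in bond order at the transition state of the isopropyl member.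

One question remains. How evenly do the two bonds change across the five members? In rising order of the synchronicity at the transition state: the 3-fluorophenyl member, 0.67, and the 4-chlorophenyl member, 0.68, and the 4-fluorophenyl member, 0.68, and the methoxymethyl member, 0.70, about the same; the isopropyl member, 0.76.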